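We stand at the reactant end of the path, with both partners on the board and every drawn bond in place. The step as drawn is `[CH:9]#[N+:7][NH-:1].CN(C)C(=O)[CH:6]=[C:4](C)C>>CN(C)C(=O)[C@@H:6]1[CH:9]=[N:7][NH:1][C:4]1(C)C`. The step drawn here, read from left to right, is a 1,3-dipolar cycloaddition of a nitrile imine to an alkene.

Let us read the left side atom by atom. In the first molecule, C9 carries one hydrogen and is joined by a triple bond to N7, which has a formal positive charge. N7 is bonded to N1, which carries one hydrogen and a formal negative charge. In the alkene, C6 carries one hydrogen and the dimethylamide group, and a double bond joins it to C4, which carries two methyl groups.

Now the right side. Two bonds form, C9-C6 and N1-C4. They close a ring of five atoms: C9, N7, N1, C4 and C6. In that ring C6-C4 drops to a single bond, and C9-N7 is drawn as a double bond. Both methyl groups stay on C4, the dimethylamide group stays on C6, and N1 keeps its hydrogen. The formal charges on N7 and N1 are gone on this side of the board.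

We need our conventions written up now: unless something else is named, an energy here is an electronic energy at B3LYP-D3(BJ)/def2-SVP in the gas phase and a barrier is counted from the complex of the two partners. Bond orders are Wiberg bond orders in the IAO basis.

Where on the path does the transition state lie? The transition state comes at 33% of the stretch of the path in which the bonds change. There we look at the pair C9 and C6 and the pair N1 and C4: at 33% of the stretch of the path in which the bonds change, the electronic energy at B3LYP-D3(BJ)/def2-SVP in the gas phase is 16.8 kcal/mol above the complex of the two partners, with C9-C6 at 2.31 Å (bond order 0.26), N1-C4 at 2.34 Å (0.23).

How high is this climb? In the calculation it comes out as a barrier of 16.8 kcal/mol at B3LYP-D3(BJ)/def2-SVP in the gas phase, in electronic energy, above the complex of the two partners. Beside it stands a barrier of 17.8 kcal/mol at ωB97M-V/def2-TZVP//B3LYP-D3(BJ)/def2-SVP in the gas phase, in electronic energy, above the complex of the two partners.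

How far have the bond changes come at the transition state? Judged by how far the bond changes have come at the transition state, 25% on average (under 40% early, over 60% late), the transition state is early; the per cent of the stretch says where it lies on the way, which is another measure. Along the path the bonds change in one stage.

Then we go on along the path and return to C9, C6, N1 and C4: at 74% of the stretch of the path in which the bonds change, the electronic energy at B3LYP-D3(BJ)/def2-SVP in the gas phase is 8.0 kcal/mol below the complex of the two partners, with C9-C6 at 1.80 Å (bond order 0.80), N1-C4 at 1.94 Å (0.69).

The path goes on beyond the point at 74% of that stretch: the energy there is still 36.8 kcal/mol above the minimum at the product end of the path. The calculation gives a reaction energy of -44.8 kcal/mol at B3LYP-D3(BJ)/def2-SVP in the gas phase, in electronic energy, between the minima at the two ends of the path.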